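`CC(C)(c1c(F)c(F)c(F)c(F)c1F)[C:3]#[CH:7].C[S:8][OH:9]`

Let us begin at the board with what sits where. On the alkyne, C7 is the terminal carbon and carries one hydrogen, while C3 carries a quaternary carbon bearing two methyl groups and a pentafluorophenyl ring. On the other partner, S8 carries a methyl group and O9, and O9 carries H9. We write the step out in full: `CC(C)(c1c(F)c(F)c(F)c(F)c1F)[C:3]#[CH:7].C[S:8][OH:9]>>CC(C)(c1c(F)c(F)c(F)c(F)c1F)/[CH:3]=[CH:7]/[S@:8](C)=[O:9]`.

The step drawn here, read from left to right, is a syn addition of a sulfenic acid to an alkyne over five centres, giving the vinyl sulfoxide.

Reading the two sides, we see that C3-H9 and C7-S8 form and O9-H9 breaks, so two bonds form and one breaks.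

We start with what the forecaster made of these structures. The forecaster reasoned that S8 would be the nucleophilic end of the reagent, and that its bond to C7 would lead. It expected the proton transfer to C3 to trail that attack, delayed by the quaternary carbon on C3. The forecaster concluded that O9-H9 should start to lengthen before C3-H9 was substantially made, so O9-H9 would change before C3-H9. It expected the bending of the alkyne and the stripping of H9 from O9 to make up the cost of the barrier. The forecaster reasoned that a moderate reaction energy and a partly made C7-S8 bond at the saddle would place the transition state centrally. It expected the whole change to run in one concerted stage with no intermediate.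

Now we turn to the calculation. Barriers are counted from the complex of the two partners; unless something else is named they are given in electronic energy, in the gas phase, at B3LYP-D3(BJ)/def2-SVP. The bond orders are of Wiberg's kind, in the IAO basis.

We put our eye on H9 and S8. For these atoms, 26% into the stretch of the path in which the bonds change, the electronic energy at B3LYP-D3(BJ)/def2-SVP in the gas phase stands at 14.9 kcal/mol above the complex of the two partners; C3-H9 is 1.78 Å long (bond order 0.12), C7-S8 is 2.57 Å long (0.18), O9-H9 is 1.01 Å long (0.75).

Where along the path does the transition state lie? The transition state comes at 46% of the stretch of the path in which the bonds change. The blind forecast that the transition state would be central holds: judged by how far the bond changes have come at the transition state, 40% on average (under 40% early, over 60% late), the transition state is central; the per cent of the stretch says where it lies on the way, which is another measure.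

How high is that saddle? The climb comes out as a barrier in electronic energy above the complex of the two partners at ωB97M-V/def2-TZVP//B3LYP-D3(BJ)/def2-SVP in the gas phase that comes to 21.4 kcal/mol. The path itself carries a barrier in electronic energy above the complex of the two partners at B3LYP-D3(BJ)/def2-SVP in the gas phase that comes to 19.3 kcal/mol. The blind forecast of 22.0 kcal/mol for the barrier in electronic energy above the complex of the two partners at B3LYP-D3(BJ)/def2-SVP in the gas phase was 2.7 kcal/mol too high.

And O9-H9 and C3-H9: do they change one after the other? O9-H9 is half changed at 49% of the stretch of the path in which the bonds change, and C3-H9 is half changed at 49% of that stretch. Concerning the sequence of these two bonds, the blind forecast that O9-H9 would change before C3-H9 along the path does not hold: along the path O9-H9 and C3-H9 change together. The forecast that the path would run in one stage holds: the path has a single stage.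

The bonds we watch now are C7-S8 and O9-H9, with C3-H9 beside them. In the calculation, 98% into the stretch of the path in which the bonds change, the electronic energy at B3LYP-D3(BJ)/def2-SVP in the gas phase stands at 6.4 kcal/mol below the complex of the two partners; C3-H9 is 1.10 Å long (bond order 0.86), C7-S8 is 1.88 Å long (0.82), O9-H9 is 1.88 Å long (0.06).

The point at 98% of that stretch is not the path's end: its energy stands 8.4 kcal/mol above the minimum at the product end of the path. The calculation gives a reaction energy in electronic energy between the minima at the two ends of the path at B3LYP-D3(BJ)/def2-SVP in the gas phase that comes to -14.8 kcal/mol. A basis as small as def2-SVP describes oxidised sulfur poorly. With the geometries unchanged, a better level, ωB97M-V/def2-TZVP, gives this step a reaction energy of -23.9 kcal/mol.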